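The skeleton of `[CH3:6][C:2]1=[C:3]([C:1](=[O:4])c2ccncc2)CCCC1` is a six-membered carbon ring with one double bond, and a substituent stands on each end of that double bond. C2 bears a methyl group, whose carbon is C6 and whose three hydrogens include H6; its other partners are C3 and one ring methylene group. C3 bears a carbonyl carbon, C1, and its remaining partner is the second ring methylene group flanking the double bond. C1 holds O4 by a double bond and also carries a pyridine ring, joined through the ring carbon opposite the nitrogen. The reaction as drawn is `c1cc([C:1]([C:3]2=[C:2]([CH3:6])CCCC2)=[O:4])ccn1>>c1cc(/[C:1](=[C:3]2\CCCC[C:2]2=[CH2:6])[OH:4])ccn1`. As drawn, from left to right, this step is a [1,5] sigmatropic shift of hydrogen from a methyl group, cis to the carbonyl group, to the oxygen of an enone or enal, giving a dienol. Read along the drawn bonds, the reacting atoms form a chain: C6, C2, C3, C1, O4, with H6 on C6 at one end and O4, bearing no hydrogen, at the other. The H6-C6 bond breaks and the H6-O4 bond forms. C2-C3 drops to a single bond, and C1-O4 drops to a single bond. New in `[CH2:6]=[C:2]1CCCC/[C:3]1=[C:1](/[OH:4])c1ccncc1` are the hydroxyl group on C1 and two double bonds, C6-C2 and C3-C1, each leading out of the ring. C6 is now a methylene end on C2 with two hydrogens, and O4 stands on the same side of the C3-C1 double bond as C2. The two barriers are taken from the reactant at its lowest located minimum; one level serves throughout, B3LYP-D3(BJ)/def2-SVP, for geometries and harmonic frequencies too; free energies are for an ideal gas at 1 atm, 298.15 K; in this class one molecule passes through the saddle point. Zero-point energy, thermal enthalpy and entropy all change on the way up; the first two changes, and minus the temperature times the third, make the electronic barrier a free energy of activation. This step has an electronic barrier of 29.3 kcal/mol; in free energy it stands at 27.4 kcal/mol: a correction of -1.9 kcal/mol. A median correction of -1.6 kcal/mol comes from 225 counted steps of the class; the range -2.0 kcal/mol to -1.2 kcal/mol covers four of five; the step told here lies inside that range. Take 1.6 kcal/mol off a further step's electronic barrier to estimate its barrier in free energy; of the class's counted steps at least four in five lay within the margin, 0.4 kcal/mol. Tried on this step: 29.3 kcal/mol with 1.6 kcal/mol taken off comes to 27.7 kcal/mol; the calculation gives 27.4 kcal/mol: 0.3 kcal/mol off, inside the margin.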